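`CS[c:5]1o[cH:3][cH:1][cH:2]1.C=CC(=O)[CH:8]=[CH2:6]`

Let us start with the ring in which everything happens: six reacting atoms, C5, C2, C1, C3, C6 and C8, closed into a loop at the saddle point. Four of them belong to `CS[c:5]1o[cH:3][cH:1][cH:2]1`, where C5 bears the methylthio group and C3 sits on the other side of the ring oxygen. The remaining pair, C8 and C6, is one vinyl arm of `C=CC(=O)[CH:8]=[CH2:6]`; C8 is the carbon joined to the carbonyl group and C6 is the methylene end. We draw the product, `C=CC(=O)[C@H:8]1[C@@:5]2(SC)O[C@H:3]([CH:1]=[CH:2]2)[CH2:6]1`, next to them. C5-C8 forms and C3-C6 forms. C2-C1 rises to a double bond. C5-C2 drops to a single bond, C1-C3 drops to a single bond, and C8-C6 drops to a single bond. The oxygen ends up as a bridge between C5 and C3. The saddle point located for this step is the exo one, with the enone arm s-cis.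

Now we ask how high the saddle point lies, and at once a second question appears: high above what, and according to which description? Before any value goes on the board we fix our convention: energies are given in electronic energy at ωB97M-V/def2-TZVP//B3LYP-D3(BJ)/def2-SVP in the gas phase, unless something else is named, and a barrier is counted from the separated molecules.

With that settled, the calculation gives a 15.4 kcal/mol barrier in electronic energy above the separated molecules at ωB97M-V/def2-TZVP//B3LYP-D3(BJ)/def2-SVP in the gas phase.

What if we count from somewhere else? The two molecules can first settle into a complex, and from there the same saddle point shows a 20.4 kcal/mol barrier in electronic energy above the complex of the two partners at ωB97M-V/def2-TZVP//B3LYP-D3(BJ)/def2-SVP in the gas phase. How far apart are the two zeros where the geometries themselves were optimised? There, counted from the complex of the two partners the barrier in electronic energy at B3LYP-D3(BJ)/def2-SVP in the gas phase is 8.1 kcal/mol higher than counted from the separated molecules. One caution: in a basis of this size each partner borrows the other's basis functions once the two are close, which lowers the complex and the transition state by a few kcal/mol against the separated molecules (basis-set superposition).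

Next we hold the geometries fixed and change only the description of the energy. Side by side, keeping the structures of the saddle point and of the minima on both sides as B3LYP-D3(BJ)/def2-SVP gave them, the barrier in electronic energy above the separated molecules in the gas phase is 7.8 kcal/mol at B3LYP-D3(BJ)/def2-SVP, 12.5 kcal/mol at M06-2X/6-311+G(d,p), 14.4 kcal/mol at ωB97X-D/6-311+G(d,p), 12.7 kcal/mol at ωB97X-D/def2-SVP and 15.4 kcal/mol at ωB97M-V/def2-TZVP. Taken one at a time against the geometry's own description, going from B3LYP-D3(BJ)/def2-SVP to M06-2X/6-311+G(d,p)//B3LYP-D3(BJ)/def2-SVP, in electronic energy in the gas phase, raises the barrier, counted from the separated molecules, by 4.7 kcal/mol. Likewise, going from B3LYP-D3(BJ)/def2-SVP to ωB97X-D/def2-SVP//B3LYP-D3(BJ)/def2-SVP, in electronic energy in the gas phase, raises the barrier, counted from the separated molecules, by 4.9 kcal/mol. With the other basis, going from B3LYP-D3(BJ)/def2-SVP to ωB97X-D/6-311+G(d,p)//B3LYP-D3(BJ)/def2-SVP, in electronic energy in the gas phase, raises the barrier, counted from the separated molecules, by 6.6 kcal/mol.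

What does a surrounding medium do to the number? For toluene, going from the gas phase to a conductor-like polarizable continuum model of toluene at B3LYP-D3(BJ)/def2-SVP, in electronic energy, moves the barrier, counted from the separated molecules, by 0.3 kcal/mol, which counts as about the same, and going from the gas phase to the SMD (solvation model based on density) continuum model of toluene at B3LYP-D3(BJ)/def2-SVP, in electronic energy, moves the barrier, counted from the separated molecules, by 0.0 kcal/mol, which counts as about the same. For acetonitrile, going from the gas phase to a conductor-like polarizable continuum model of acetonitrile at B3LYP-D3(BJ)/def2-SVP, in electronic energy, moves the barrier, counted from the separated molecules, by 0.7 kcal/mol, which counts as about the same, and going from the gas phase to the SMD (solvation model based on density) continuum model of acetonitrile at B3LYP-D3(BJ)/def2-SVP, in electronic energy, moves the barrier, counted from the separated molecules, by 0.9 kcal/mol, which counts as about the same.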